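The ring of atoms in which the bonds change, at the saddle point of `Clc1ccc([N:5]=[N+:3]=[N-:2])cc1.C[C:7]#[C:1]Br>>C[c:7]1[n:2][n:3][n:5](-c2ccc(Cl)cc2)[c:1]1Br`, has five members: N5, N3, N2, C7 and C1. Three of them come from the azide and two from the alkyne. Take the partners one at a time. In `[N-:2]=[N+:3]=[N:5]c1ccc(Cl)cc1` a chain of three nitrogens hangs off a six-membered carbon ring that has chlorine at the opposite position: N5 carries the ring, N3 in the middle has the formal plus charge, and N2 at the end has the formal minus charge. In `C[C:7]#[C:1]Br` a triple bond joins C7, which carries the methyl group, to C1, which carries the bromine.

Now pair up the ends. The alkyne has two different ends, and the pairing decides what you get in the bottle: N5 goes to C1 and N2 goes to C7. Both new bonds belong to the same step. The product is `C[c:7]1[n:2][n:3][n:5](-c2ccc(Cl)cc2)[c:1]1Br`, a triazole with a five-membered ring that runs C7, N2, N3, N5, C1 and back to C7. Its bromine stands on the ring carbon next to the nitrogen that carries the aryl group, and its methyl group stands on the ring carbon next to N2. Nothing leaves: every atom of both partners ends up in the product, no hydrogen moves, and the carbon-bromine bond stays in place. So how high is the barrier to this ring closure?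

Energies are electronic, at B3LYP-D3(BJ)/def2-SVP; the barrier is counted from the complex of the two partners; each number in a solvent rests on single points at the gas-phase geometries and is set against the gas phase; 0.5 kcal/mol or less counts as about the same. The calculation gives this step a barrier of 21.7 kcal/mol in the gas phase. In the conductor-like model acetonitrile raises the barrier by 0.9 kcal/mol and toluene raises it by 0.5 kcal/mol: the second counts as about the same as in the gas phase. The chlorine stands on the aryl ring, joined to a ring carbon that takes no part in the bonds that change. In SMD acetonitrile raises the barrier by 0.1 kcal/mol and toluene lowers it by 0.6 kcal/mol: the first counts as about the same as in the gas phase. The methyl group stays on C7 and the bromine stays on C1 from start to finish. Between the conductor-like model and SMD the barrier differs most for toluene: by 1.1 kcal/mol, SMD's being the lower. By charge is meant the IAO charge. The labelled atoms are N5, N3 and N2 of the azide chain and C1 and C7 of the alkyne; at them N5-C1 and N2-C7 are the new bonds, while N5-N3, N3-N2 and C1-C7 go down in bond order. At the transition state the labelled atoms bear 0.27 e less charge, signs aside, than at the reactant end of the path. Of every 100 steps computed alike whose labelled atoms bear over 0.10 e less charge, signs aside, at the transition state, acetonitrile in the conductor-like model lowers the barrier in 31, leaves it about the same in 36 and raises it in 33: this step is one of the 33 with the higher barrier; in SMD acetonitrile leaves this step's barrier about the same.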